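Let us put the step on the board: `N[N:5]([NH2:6])[CH3:7].CC[CH:4]=[O:8]>>CC[CH:4]([OH:8])[CH3:7].[H]/[N:6]=[N:5]/N`.

We start with what sits around the reacting atoms. N5 carries three groups: the methyl carbon C7, an amino group and N6. N6 bears two hydrogens, and we label one of them H6. On the other molecule, C4 is the carbonyl carbon; it carries an ethyl group and a hydrogen, and O8 is double-bonded to it.

Now we read the two sides against each other. The methyl group moves from N5 to C4, and H6 moves from N6 to O8. So C4-C7 forms, O8-H6 forms, C7-N5 breaks and N6-H6 breaks. N5-N6 rises to a double bond, and C4-O8 drops to a single bond. All six changes belong to the same step. At its saddle point the reacting atoms form a ring of six atoms: C4, C7, N5, N6, H6 and O8.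

The saddle point and the minima on both sides are optimised at B3LYP-D3(BJ)/def2-SVP. Two further levels enter as single points on those geometries: M06-2X/def2-TZVP and ωB97M-V/def2-TZVP. How high does this saddle point stand at each of the three? And how far do the two sides of the reaction lie from each other?

Before we write any energy down, a word on our bookkeeping: unless something else is named, an energy here is an electronic energy at B3LYP-D3(BJ)/def2-SVP in the gas phase, and a barrier is counted from the separated molecules.

We take the shifts ahead of the heights, one single point at a time. Set against B3LYP-D3(BJ)/def2-SVP, M06-2X/def2-TZVP//B3LYP-D3(BJ)/def2-SVP raises the barrier, counted from the separated molecules, by 14.2 kcal/mol, both in electronic energy in the gas phase. Now the other single point on the board: set against B3LYP-D3(BJ)/def2-SVP, ωB97M-V/def2-TZVP//B3LYP-D3(BJ)/def2-SVP raises the barrier, counted from the separated molecules, by 13.8 kcal/mol, both in electronic energy in the gas phase.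

Next come the heights themselves, in the same order, with the optimisation's own entry at the head. On the geometries optimised at B3LYP-D3(BJ)/def2-SVP, the saddle point's and those of the minima on both sides, the barrier in electronic energy above the separated molecules in the gas phase comes to 48.5 kcal/mol at B3LYP-D3(BJ)/def2-SVP, 62.6 kcal/mol at M06-2X/def2-TZVP and 62.3 kcal/mol at ωB97M-V/def2-TZVP.

That leaves the products against the reactants, and we write three entries for them. The opening entry on the board is a reaction energy in electronic energy between the separate, relaxed molecules of the two sides at B3LYP-D3(BJ)/def2-SVP in the gas phase that comes to -12.6 kcal/mol. Under it we write a reaction energy in electronic energy between the separate, relaxed molecules of the two sides at M06-2X/def2-TZVP//B3LYP-D3(BJ)/def2-SVP in the gas phase that comes to -13.4 kcal/mol. The closing entry is a reaction energy in electronic energy between the separate, relaxed molecules of the two sides at ωB97M-V/def2-TZVP//B3LYP-D3(BJ)/def2-SVP in the gas phase that comes to -13.6 kcal/mol.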